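How high is the barrier of this step, and how far does the number differ from one level of theory to another?

Start with the bonds to be made and broken, which can be read from the drawing: `c1ccc([C:8]#[N+:9][S-:3])cc1.Clc1ccc([C:6]#[CH:1])cc1>>Clc1ccc(-[c:6]2[c:8](-c3ccccc3)[n:9][s:3][cH:1]2)cc1`. Two bonds have to be made, C8-C6 and S3-C1. Nothing is severed outright: C8-N9 and C6-C1, both drawn triple on the left, still join the same atoms on the right, where they stand in the new ring.

The step drawn here, read from left to right, is a 1,3-dipolar cycloaddition of a nitrile sulfide to an alkyne.

Now look at the two partners. In the one, C8 carries the phenyl ring, and a chain of three atoms runs from C8 through N9, with its formal positive charge, to S3, with its formal negative charge. In the other, C6 carries the chlorophenyl ring and C1 carries a hydrogen. Trace the new bonds around and the product has a ring of five atoms: C6, C8, N9, S3 and C1.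

The saddle point and the minima on both sides were optimised at B3LYP-D3(BJ)/def2-SVP, and every other level here is a single point on those geometries. So two questions are open. What barrier and what reaction energy belong to each level? And how large is the shift of the barrier against the level of the geometries?

Unless the sentence names something else, read every energy as electronic energy at B3LYP-D3(BJ)/def2-SVP in the gas phase and every barrier as measured from the separated molecules. The level of the geometries gives a barrier that comes to 5.3 kcal/mol in electronic energy above the separated molecules at B3LYP-D3(BJ)/def2-SVP in the gas phase. For the whole step, the calculation arrives at a reaction energy that comes to -77.3 kcal/mol in electronic energy between the separate, relaxed molecules of the two sides at B3LYP-D3(BJ)/def2-SVP in the gas phase.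

Take the basis sets next, and exchange the basis set alone. One single point yields a barrier that comes to 5.4 kcal/mol in electronic energy above the separated molecules at B3LYP-D3(BJ)/6-31G(d)//B3LYP-D3(BJ)/def2-SVP in the gas phase. Its companion for the whole step is a reaction energy that comes to -78.4 kcal/mol in electronic energy between the separate, relaxed molecules of the two sides at B3LYP-D3(BJ)/6-31G(d)//B3LYP-D3(BJ)/def2-SVP in the gas phase. In electronic energy in the gas phase, the change from B3LYP-D3(BJ)/def2-SVP to B3LYP-D3(BJ)/6-31G(d)//B3LYP-D3(BJ)/def2-SVP moves the barrier, counted from the separated molecules, by 0.1 kcal/mol: the two values count as about the same.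

What does the other basis set give? The answer for the saddle point is a barrier that comes to 7.8 kcal/mol in electronic energy above the separated molecules at B3LYP-D3(BJ)/def2-TZVP//B3LYP-D3(BJ)/def2-SVP in the gas phase. The whole step comes out as a reaction energy that comes to -74.9 kcal/mol in electronic energy between the separate, relaxed molecules of the two sides at B3LYP-D3(BJ)/def2-TZVP//B3LYP-D3(BJ)/def2-SVP in the gas phase. In electronic energy in the gas phase, the change from B3LYP-D3(BJ)/def2-SVP to B3LYP-D3(BJ)/def2-TZVP//B3LYP-D3(BJ)/def2-SVP raises the barrier, counted from the separated molecules, by 2.5 kcal/mol.

Now keep that basis set and exchange the functional, in two more single points. The one calculation yields a barrier that comes to 6.7 kcal/mol in electronic energy above the separated molecules at PBE0-D3(BJ)/def2-TZVP//B3LYP-D3(BJ)/def2-SVP in the gas phase, and for the whole step a reaction energy that comes to -87.4 kcal/mol in electronic energy between the separate, relaxed molecules of the two sides at PBE0-D3(BJ)/def2-TZVP//B3LYP-D3(BJ)/def2-SVP in the gas phase. In electronic energy in the gas phase, the change from B3LYP-D3(BJ)/def2-SVP to PBE0-D3(BJ)/def2-TZVP//B3LYP-D3(BJ)/def2-SVP raises the barrier, counted from the separated molecules, by 1.4 kcal/mol.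

The remaining functional gives a barrier that comes to 9.1 kcal/mol in electronic energy above the separated molecules at ωB97M-V/def2-TZVP//B3LYP-D3(BJ)/def2-SVP in the gas phase, and for the whole step a reaction energy that comes to -85.1 kcal/mol in electronic energy between the separate, relaxed molecules of the two sides at ωB97M-V/def2-TZVP//B3LYP-D3(BJ)/def2-SVP in the gas phase. In electronic energy in the gas phase, the change from B3LYP-D3(BJ)/def2-SVP to ωB97M-V/def2-TZVP//B3LYP-D3(BJ)/def2-SVP raises the barrier, counted from the separated molecules, by 3.8 kcal/mol.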